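What sits at the reacting atoms? Read it off the drawing, `C[Si](C)(C)OC/[CH:3]=[O+:1]/[BH3-:7]>>C[Si](C)(C)OC[CH2:3][O:1][BH2:7]`: on O1 you have a boron, B7, bearing three hydrogens, and next to C3 you have a methylene group carrying a trimethylsilyl ether. As drawn, from left to right, this step is a hydride shift from boron to carbon in the Lewis adduct of a borane and a carbonyl compound. What is each molecule, then? On the left, `[BH3-:7]/[O+:1]=[CH:3]/CO[Si](C)(C)C` is an aldehyde with its oxygen bound to boron, drawn with a formal plus charge on O1 and a formal minus charge on B7. On the right, `[BH2:7][O:1][CH2:3]CO[Si](C)(C)C` is an uncharged alkoxyborane, with two hydrogens on B7 and a chain of two carbons between O1 and the silyl ether oxygen. Which bond is new on the right? H7-C3 forms. Which one is gone? B7-H7 breaks. And the double bond of the aldehyde? C3-O1 drops to a single bond. C3 bears one hydrogen on the left and two on the right, and the formal charges on O1 and B7 are gone from the drawing.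

The two reaction energies told here are taken between the reactant and the product, each at its lowest located minimum, as the product side's energy less the reactant side's; energies, geometries and harmonic frequencies alike come from B3LYP-D3(BJ)/def2-SVP, gas phase; throughout this class one molecule becomes another; each species counts as an ideal gas at 1 atm, 298.15 K. In electronic energy the reaction energy is -39.3 kcal/mol, in free energy -36.2 kcal/mol: this step's correction comes to +3.1 kcal/mol. By itself the entropy term is +0.4 kcal/mol: no molecule is gained or lost, so little free motion is traded for vibration or back; the rest of the correction, +2.7 kcal/mol, is zero-point energy and thermal enthalpy. Leaving the class aside and counting all 14,077 computed steps in which one molecule becomes another, none larger than 26 non-hydrogen atoms, the corrections centre on a median of 0.0 kcal/mol, with four in five between -1.7 kcal/mol and +2.8 kcal/mol; where no class is known, nothing is added to the electronic reaction energy; keep a margin of 2.8 kcal/mol. Within the class, over 253 counted steps, the correction has its median at +2.8 kcal/mol; +1.7 kcal/mol to +3.7 kcal/mol holds four of five; this step's own correction lies inside that range. To estimate the reaction energy in free energy of a further step of this class, add 2.8 kcal/mol to its electronic reaction energy and allow 1.1 kcal/mol, as far as that range reaches from the median; the two margins come from how far the corrections scatter; the error of the level itself is in neither. On this step the coarser rule adds nothing: -39.3 kcal/mol against -36.2 kcal/mol computed, 3.1 kcal/mol apart, outside the coarser rule's margin of 2.8 kcal/mol. The class's rule, worked likewise: -39.3 kcal/mol plus 2.8 kcal/mol gives -36.5 kcal/mol, 0.3 kcal/mol from the computed -36.2 kcal/mol, inside the class's margin of 1.1 kcal/mol; here the class's rule comes nearer.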